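Look at what sits on the reacting atoms in `COC(=O)[N:8]=[N+:9]=[N-:3].O=C[CH:4]=[CH2:7]>>COC(=O)[N:8]1[N:9]=[N:3][C@@H:4](C=O)[CH2:7]1`. On the left you have N8, an end nitrogen that carries the ester group, then N9 in the middle and N3 at the open end. What does the partner bring? C4 carries the aldehyde group, and C7 is a plain methylene end. Now read across the arrow: N8-C7 forms and N3-C4 forms, and these two new bonds close a five-membered ring in the product. C7-C4 drops to a single bond, and N8-N9 drops to a single bond too. As drawn, from left to right, this step is a 1,3-dipolar cycloaddition of an azide to an alkene.

The saddle point and the minima on both sides were optimised at B3LYP-D3(BJ)/def2-SVP, and every other level you meet here is a single point on those geometries. At the saddle point the reacting atoms form a ring of five atoms, and the carbonyl group on C4 is s-cis. What is open? How high is the barrier, and how far does the number differ from level to level? Barriers are counted from the separated molecules; unless something else is named they are given in electronic energy, in the gas phase, at B3LYP-D3(BJ)/def2-SVP.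

Start with the level of the optimisation, which gives an 11.2 kcal/mol barrier in electronic energy above the separated molecules at B3LYP-D3(BJ)/def2-SVP in the gas phase. For the whole step it gives a -25.8 kcal/mol reaction energy in electronic energy between the separate, relaxed molecules of the two sides at B3LYP-D3(BJ)/def2-SVP in the gas phase.

What happens if you take away the dispersion term and keep the basis set? You then have a 17.0 kcal/mol barrier in electronic energy above the separated molecules at B3LYP/def2-SVP//B3LYP-D3(BJ)/def2-SVP in the gas phase. The whole step comes to a -20.5 kcal/mol reaction energy in electronic energy between the separate, relaxed molecules of the two sides at B3LYP/def2-SVP//B3LYP-D3(BJ)/def2-SVP in the gas phase. At B3LYP-D3(BJ)/def2-SVP, in electronic energy, the D3(BJ) dispersion term lowers the barrier, counted from the separated molecules, by 5.8 kcal/mol.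

Now keep the dispersion term and change the basis set. On the same structures you get a 16.1 kcal/mol barrier in electronic energy above the separated molecules at B3LYP-D3(BJ)/def2-TZVP//B3LYP-D3(BJ)/def2-SVP in the gas phase. For the whole step you get a -18.7 kcal/mol reaction energy in electronic energy between the separate, relaxed molecules of the two sides at B3LYP-D3(BJ)/def2-TZVP//B3LYP-D3(BJ)/def2-SVP in the gas phase. Set against B3LYP-D3(BJ)/def2-SVP, B3LYP-D3(BJ)/def2-TZVP//B3LYP-D3(BJ)/def2-SVP raises the barrier, counted from the separated molecules, by 4.9 kcal/mol, both in electronic energy in the gas phase.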